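Can you walk me through what happens to the atoms when this sulfenic acid meets this alkyne?

Start with the bonds that have to be made and broken in `CC(C)(Br)[C:5]#[CH:3].C[S:2][OH:4]>>CC(C)(Br)[C:5](=[CH2:3])[S@@:2](C)=[O:4]`. C3-H4 has to form, C5-S2 has to form, and O4-H4 has to break. C3-C5 is drawn as a triple bond on the left and as a double bond on the right.

Now read the two molecules one at a time. The alkyne is `CC(C)(Br)[C:5]#[CH:3]`: C3 is its terminal carbon and carries one hydrogen, and C5 is joined to a carbon that bears bromine and two methyl groups. The sulfenic acid is `C[S:2][OH:4]`: S2 carries a methyl group and O4, and O4 carries H4. So H4 has to travel from O4 to C3, while S2 has to attach to C5. The product is `CC(C)(Br)[C:5](=[CH2:3])[S@@:2](C)=[O:4]`: C5 now holds S2 and the carbon with the bromine, C3 is a methylene end with the former H4 on it, and S2 carries its methyl group, C5 and a double bond to O4.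

As drawn, from left to right, this step is a syn addition of a sulfenic acid to an alkyne over five centres, giving the vinyl sulfoxide.

All of this can be read from the drawings; what the drawings leave open is the course of the path, and for that we need the calculation. Two conventions come in here. Unless something else is named, an energy here is an electronic energy at B3LYP-D3(BJ)/def2-SVP in the gas phase and a barrier is counted from the complex of the two partners. The bond orders are of Wiberg's kind, in the IAO basis and the charges are IAO charges.

Now follow the path with your eye on H4, S2 and C5. In the calculation, the point at 25% of the stretch of the path in which the bonds change has an electronic energy at B3LYP-D3(BJ)/def2-SVP in the gas phase of 8.8 kcal/mol above the complex of the two partners, with 1.82 Å for C3-H4 (bond order 0.09), 2.66 Å for C5-S2 (0.13), 1.00 Å for O4-H4 (0.77).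

Where does the transition state lie? The transition state comes at 57% of the stretch of the path in which the bonds change.

How high is that transition state? The calculation gives a barrier of 13.5 kcal/mol at B3LYP-D3(BJ)/def2-SVP in the gas phase, in electronic energy, above the complex of the two partners. Beside it stands a barrier of 16.8 kcal/mol at ωB97M-V/def2-TZVP//B3LYP-D3(BJ)/def2-SVP in the gas phase, in electronic energy, above the complex of the two partners.

Do the bonds change together or one after the other? Along the path O4-H4 and C3-H4 change together. At the transition state, C3-H4 is less advanced than C5-S2, and at the transition state, C5-S2 is further along than O4-H4. The path runs in one stage.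

How far have the bond changes come at the transition state? Judged by how far the bond changes have come at the transition state, 37% on average (under 40% early, over 60% late), the transition state is early; the per cent of the stretch says where it lies on the way, which is another measure.

Now take H4 on its way from O4 to C3, and S2 on its way to C5, at that same transition state. The point at 57% of the stretch of the path in which the bonds change has an electronic energy at B3LYP-D3(BJ)/def2-SVP in the gas phase of 13.5 kcal/mol above the complex of the two partners, with 1.52 Å for C3-H4 (bond order 0.31), 2.35 Å for C5-S2 (0.39), 1.11 Å for O4-H4 (0.57).

From the point at 57% of that stretch the energy has 31.2 kcal/mol yet to fall to the minimum at the product end of the path. The step has a reaction energy of -17.7 kcal/mol at B3LYP-D3(BJ)/def2-SVP in the gas phase, in electronic energy, between the minima at the two ends of the path.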